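The question is what separates the barrier of the step `C[C:7](C)=[CH:8]N.N=[C:1]=[O:9]>>[H]/N=[C:1]1\[O:9][CH:8](N)[C:7]1(C)C` in two kinds of calculation, where this step stands among its class, and what to allow for on a next step of that class. C7 carries two methyl groups and a double bond to C8; C8 carries an amino group and one hydrogen. In isocyanic acid, C1 stands between O9 and a nitrogen bearing one hydrogen, with a double bond to each. A carbon-carbon bond forms, a carbon-oxygen bond forms, a carbon-carbon double bond becomes a single bond and a carbon-oxygen double bond becomes a single bond: this pattern the step shares with the other members of its class, steps that start from two molecules, all from a public data set, all recomputed alike. In the steps of one class the same bonds change and the same ones share an atom; the members have at most 10 non-hydrogen atoms. The alkene is an enamine, with its nitrogen attached directly to C8. C7-C1 forms between the alkene carbon with the two methyl groups and the central carbon of isocyanic acid. C8-O9 forms between the alkene carbon with the amino group and the oxygen. C7-C8 drops to a single bond, and C1-O9 drops to a single bond. At the saddle point, the reacting atoms form a ring of four atoms. New in the product is a four-membered ring of three carbons and one oxygen. In it, C7 bears its two methyl groups, C8 bears the amino group and its hydrogen, and C1 bears a double bond to the nitrogen outside the ring. Barriers from the separated molecules, in electronic energy, in the gas phase, on geometries optimised at B3LYP-D3(BJ)/def2-SVP. This step's barrier is 23.6 kcal/mol at B3LYP-D3(BJ)/def2-SVP and 23.3 kcal/mol at ωB97M-V/def2-TZVP: it moves by -0.3 kcal/mol. Over 193 steps of the class, computed alike, that change has a median of +1.0 kcal/mol; its middle eight tenths run from -0.5 kcal/mol to +3.1 kcal/mol: this step lies inside that span. Here the allowance outweighs the class's median move, +1.0 kcal/mol; what carries over to a next step computed alike is the barrier at B3LYP-D3(BJ)/def2-SVP plus the class's median, with an allowance of 2.1 kcal/mol, as an estimate of the barrier at ωB97M-V/def2-TZVP: in the class itself that held for eight of ten or more of the steps. If nothing is added, this step's barrier at B3LYP-D3(BJ)/def2-SVP is 0.3 kcal/mol off the one at ωB97M-V/def2-TZVP; the sum with the median, 24.6 kcal/mol, is 1.3 kcal/mol off, within the allowance; for this one step adding the median widens the miss. This step is itself among the 193 steps counted.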